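`C1COC(C[C:2](CC2OCCO2)=[O+:1][O-:4])O1`

Two methylene groups sit on C2. Each of these methylene groups leads on to a five-membered ring of three carbon atoms and two oxygen atoms, and the ring carbon that carries the methylene group stands between the two ring oxygens. The two arms are drawn alike. The third neighbour of C2 is O1, joined to it by a double bond. O1 bears the formal positive charge and is bonded to O4, the terminal oxygen, which bears the formal negative charge.

The reaction as drawn is `C1COC(C[C:2](CC2OCCO2)=[O+:1][O-:4])O1>>C1COC(C[C:2]2(CC3OCCO3)[O:4][O:1]2)O1`.

The step drawn here, read from left to right, is a closure of a carbonyl oxide to a dioxirane.

On the right of the arrow the molecule holds a three-membered ring of one carbon atom and two oxygen atoms, and both formal charges are gone. The atoms of that ring are C2, O1 and O4. One new bond is drawn, C2-O4, which closes the ring. The bond C2-O1 drops to a single bond. The two arms with their five-membered rings stand on C2 on both sides of the arrow, and none of their atoms carries a label.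

Two conventions come in here, ahead of the numbers. The level is B3LYP-D3(BJ)/def2-SVP in the gas phase and the energies are given in electronic energy, unless something else is named; a barrier is counted from the minimum at the reactant end of the path. By bond order is meant the Wiberg bond order in the IAO basis.

How high is the barrier of this step? The climb comes out as a barrier of 23.6 kcal/mol in electronic energy above the minimum at the reactant end of the path at B3LYP-D3(BJ)/def2-SVP in the gas phase. Beside it stands a barrier of 21.1 kcal/mol in electronic energy above the minimum at the reactant end of the path at ωB97M-V/def2-TZVP//B3LYP-D3(BJ)/def2-SVP in the gas phase.

Where does the transition state lie? The transition state comes at 6% of the stretch of the path in which the bonds change.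

And how far has the bond change come there? Judged by how far the bond change has come at the transition state, 10% (under 40% early, over 60% late), the transition state is early; the per cent of the stretch says where it lies on the way, which is another measure. The path runs in one stage.

The pair to watch is C2 and O4, the two atoms that the new bond joins. How far apart do C2 and O4 stand at the transition state? At 6% of the stretch of the path in which the bonds change the electronic energy at B3LYP-D3(BJ)/def2-SVP in the gas phase is 23.6 kcal/mol above the minimum at the reactant end of the path, with C2-O4 at 2.02 Å (bond order 0.36).

The bond order of C2-O4 is the measure to use from here on. Where along the way is C2-O4 half changed? C2-O4 is half changed at 41% of the stretch of the path in which the bonds change.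

And how do C2 and O4 stand at the close of that stretch? At 100% of the stretch of the path in which the bonds change the electronic energy at B3LYP-D3(BJ)/def2-SVP in the gas phase is 8.3 kcal/mol below the minimum at the reactant end of the path, with C2-O4 at 1.47 Å (bond order 0.89). At 100% of that stretch the path is not yet at its end: the energy there lies 10.9 kcal/mol above the minimum at the product end of the path. Overall the step has a reaction energy of -19.2 kcal/mol in electronic energy between the minima at the two ends of the path at B3LYP-D3(BJ)/def2-SVP in the gas phase.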